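Take the reaction as drawn: `FC(F)(F)c1cccc([C:8]2=[CH:6][CH:4]=[CH:2][C@H:1]2[SiH3:5])c1>>FC(F)(F)c1cccc([C:8]2=[CH:1][C@H:2]([SiH3:5])[CH:4]=[CH:6]2)c1`. What sits on the atoms that react? The ring has five members, and C1 is its one saturated carbon, bearing the silyl group, Si5, and one hydrogen. On one side of C1 stands C8, a ring carbon with no hydrogen, which bears an aryl group: a phenyl ring with a trifluoromethyl group at the meta position. On the other side of C1 stands C2, which bears one hydrogen, and C4 and C6, the two ring carbons beyond it, bear one hydrogen each. As drawn, from left to right, this step is a [1,5]-sigmatropic shift of a silyl group around a cyclopentadiene ring.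

Now look at the labels, and you can follow the step through the ring. Which atoms does silicon join and leave? C1 and C2 are neighbours, bonded directly in both structures. Si5-C2 forms, and Si5-C1 breaks. Si5 carries its three hydrogens on both sides of the arrow.

What about the carbon skeleton? In the reactant, C6-C8 and C2-C4 are the drawn double bonds, with C4-C6 as the single bond linking them. Four ring bonds change their order. C1-C8 rises to a double bond. C4-C6 rises to a double bond. C2-C4 drops to a single bond. C6-C8 drops to a single bond.

And what is new in the product? C2 is now the saturated ring carbon, with the silyl group and one hydrogen on it, while C1 keeps one hydrogen and C8 still bears the aryl group.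

Gas phase, electronic energies, barriers from the reactant at its lowest located minimum; the geometries come from B3LYP-D3(BJ)/def2-SVP. 14.2 kcal/mol at B3LYP/def2-SVP, 14.7 kcal/mol at B3LYP-D3(BJ)/def2-SVP: this step's barrier moves by +0.5 kcal/mol between the two. Its class, 212 steps computed alike, has a median of -0.4 kcal/mol for that change, with eight of ten from -1.1 kcal/mol to +0.4 kcal/mol: this step lies over the upper end of that span. A small median move, -0.4 kcal/mol: on a next step of this class computed alike allow for 0.8 kcal/mol around the barrier at B3LYP/def2-SVP with the median added: so near the sum came to the barrier at B3LYP-D3(BJ)/def2-SVP in eight of ten or more of these steps. On this step itself 14.2 kcal/mol with the median added gives 13.8 kcal/mol, 0.9 kcal/mol from the 14.7 kcal/mol at B3LYP-D3(BJ)/def2-SVP: outside that allowance.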